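Read the groups off the drawing: `C/[N:1]=[C:9](\C)C[O:6][C:2]#N>>C[N:1]([C:2]#N)[C@:9]1(C)C[O:6]1`. In this step, as in every member of its class, a carbon-nitrogen bond forms, a carbon-oxygen bond forms, a carbon-oxygen bond breaks and a carbon-nitrogen double bond becomes a single bond; the members are steps that start from one molecule, all from a public data set and recomputed here. Membership goes by the changing bonds and by which of them share an atom, not by what else the molecule bears; the largest member has 9 non-hydrogen atoms. On the left stands one open-chain molecule, an imine. N1 carries a methyl group and is double-bonded to C9. C9 carries a methyl group of its own and a methylene carbon, and neither N1 nor C9 bears a hydrogen. The methylene carbon is bonded to O6, and O6 is bonded to C2, the carbon of a cyano group, which has its triple bond to the terminal nitrogen. Along the chain, C9 and O6 are two bonds apart, with the methylene carbon between them. C2 and N1 are four bonds apart, with O6, the methylene carbon and C9 between them. In the step, O6-C2 breaks and N1-C2 forms, which places the cyano group on N1. C9-O6 forms, and C9-N1 drops to a single bond. At the saddle point, N1, C2, O6 and C9 form a ring of four atoms. New in the product is an epoxide, a ring of three atoms made of O6, C9 and the methylene carbon. N1 now bears its methyl group, the cyano group and C9, and C9 bears four different groups. Both barriers count from the minimum at the reactant end of the path, at B3LYP-D3(BJ)/def2-SVP in the gas phase, with geometries and harmonic frequencies of that level; in this class one molecule passes through the saddle point. Zero-point energy is what a molecule's vibrations keep at absolute zero; a barrier takes in its change from starting point to saddle point. In electronic energy the barrier is 46.2 kcal/mol, with zero-point energy 45.3 kcal/mol: this step's correction comes to -0.9 kcal/mol. The class is counted over 64 steps: their median correction is -2.2 kcal/mol, and four in five of them fall between -3.2 kcal/mol and -1.3 kcal/mol; the step told here lies over that range. Taking 2.2 kcal/mol off the electronic barrier of each of these steps gave the one with zero-point energy to within 1.0 kcal/mol in at least four cases in five: the margin to keep. For this step the median correction gives 44.0 kcal/mol, the computed barrier 45.3 kcal/mol: a gap of 1.3 kcal/mol, outside the margin.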